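In `CC(C)C/[N:6]=[C:4](\C)[CH:2]=[C:3](C)[CH3:9]>>CC(C)C[NH:6]/[C:4](C)=[CH:2]\[C:3](C)=[CH2:9]`, the bond H9-N6 has to form and the bond H9-C9 has to break. The step drawn here, read from left to right, is a [1,5] sigmatropic shift of hydrogen from a methyl group, cis to the imine carbon and facing the lone pair of nitrogen, to the nitrogen of a 1-azadiene, giving a dienamine. H9 starts on the methyl carbon C9, which is attached to C3, and it ends on N6, the nitrogen at the other end of the chain C3, C2, C4, N6. The drawn double bonds change places along that chain: C3-C2 drops to a single bond, C2-C4 rises to a double bond, C4-N6 drops to a single bond and C9-C3 rises to a double bond.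

The saddle point of this shift and the minima on both sides were optimised at B3LYP-D3(BJ)/def2-SVP. Every other level in this discussion is a single point on those geometries. Several questions are open. How high does the barrier come out at each level? What reaction energy does each level give for the step? And how far does each barrier lie from the one at the level of the geometries?

Throughout, unless something else is named, an energy here is an electronic energy at B3LYP-D3(BJ)/def2-SVP in the gas phase and a barrier is counted from the reactant at its lowest located minimum. At the level of the geometries themselves, the calculation gives a barrier that comes to 23.7 kcal/mol above the reactant at its lowest located minimum, in electronic energy at B3LYP-D3(BJ)/def2-SVP in the gas phase. A single point on those structures yields a barrier that comes to 28.0 kcal/mol above the reactant at its lowest located minimum, in electronic energy at B3LYP/6-31G(d)//B3LYP-D3(BJ)/def2-SVP in the gas phase. Another single point brings a barrier that comes to 21.7 kcal/mol above the reactant at its lowest located minimum, in electronic energy at PBE0-D3(BJ)/def2-SVP//B3LYP-D3(BJ)/def2-SVP in the gas phase. The next entry for this saddle point is a barrier that comes to 26.8 kcal/mol above the reactant at its lowest located minimum, in electronic energy at M06-2X/6-311+G(d,p)//B3LYP-D3(BJ)/def2-SVP in the gas phase. Then comes a barrier that comes to 27.0 kcal/mol above the reactant at its lowest located minimum, in electronic energy at M06-2X/def2-TZVP//B3LYP-D3(BJ)/def2-SVP in the gas phase.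

Now the other end of the path, the dienamine `C=C(C)/C=C(/C)NCC(C)C` set against the azadiene `CC(C)=C/C(C)=N/CC(C)C`. Computed in the same sequence, the step has a reaction energy that comes to 2.1 kcal/mol between the reactant and the product, each at its lowest located minimum, in electronic energy at B3LYP-D3(BJ)/def2-SVP in the gas phase. Next stands a reaction energy that comes to 6.3 kcal/mol between the reactant and the product, each at its lowest located minimum, in electronic energy at B3LYP/6-31G(d)//B3LYP-D3(BJ)/def2-SVP in the gas phase. Then comes a reaction energy that comes to 1.6 kcal/mol between the reactant and the product, each at its lowest located minimum, in electronic energy at PBE0-D3(BJ)/def2-SVP//B3LYP-D3(BJ)/def2-SVP in the gas phase. The remaining two entries are a reaction energy that comes to 2.1 kcal/mol between the reactant and the product, each at its lowest located minimum, in electronic energy at M06-2X/6-311+G(d,p)//B3LYP-D3(BJ)/def2-SVP in the gas phase and a reaction energy that comes to 1.7 kcal/mol between the reactant and the product, each at its lowest located minimum, in electronic energy at M06-2X/def2-TZVP//B3LYP-D3(BJ)/def2-SVP in the gas phase.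

That leaves the distance of each barrier from the level of the geometries, taken in the same sequence. Here, with B3LYP-D3(BJ)/def2-SVP as the reference, B3LYP/6-31G(d)//B3LYP-D3(BJ)/def2-SVP gives a barrier, counted from the reactant at its lowest located minimum, that is 4.3 kcal/mol higher, in electronic energy in the gas phase. Then, with B3LYP-D3(BJ)/def2-SVP as the reference, PBE0-D3(BJ)/def2-SVP//B3LYP-D3(BJ)/def2-SVP gives a barrier, counted from the reactant at its lowest located minimum, that is 2.0 kcal/mol lower, in electronic energy in the gas phase. For the saddle point of this hydrogen shift, with B3LYP-D3(BJ)/def2-SVP as the reference, M06-2X/6-311+G(d,p)//B3LYP-D3(BJ)/def2-SVP gives a barrier, counted from the reactant at its lowest located minimum, that is 3.1 kcal/mol higher, in electronic energy in the gas phase. Subsequently, with B3LYP-D3(BJ)/def2-SVP as the reference, M06-2X/def2-TZVP//B3LYP-D3(BJ)/def2-SVP gives a barrier, counted from the reactant at its lowest located minimum, that is 3.3 kcal/mol higher, in electronic energy in the gas phase.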